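`CC(=O)[CH:9]=[N+:3]=[N-:5].C[C:7](C)=[N:2]CC#N`

An acetyl group sits on C9 of `CC(=O)[CH:9]=[N+:3]=[N-:5]`; C9 also bears one hydrogen and is the carbon end of a chain of three atoms, C9, N3 and N5, with the formal positive charge on N3 and the formal negative charge on N5. In `C[C:7](C)=[N:2]CC#N` two methyl groups sit on C7, and N2, at the other end of the carbon-nitrogen double bond, bears a cyanomethyl group, whose cyano group stands one methylene away from N2. The whole step, with these labels, is `CC(=O)[CH:9]=[N+:3]=[N-:5].C[C:7](C)=[N:2]CC#N>>CC(=O)[C@@H:9]1[N:3]=[N:5][N:2](CC#N)[C:7]1(C)C`. As drawn, from left to right, this step is a 1,3-dipolar cycloaddition of a diazo compound to an imine.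

The chain of C9, N3 and N5 is the part of the diazo compound that reacts, and the double bond between C7 and N2 is the part of the imine that reacts; the acetyl group, the methyl groups and the cyanomethyl group are carried through unchanged. Two bonds form, each joining an end of the chain to an end of the double bond: C9-C7 is a new carbon-carbon bond and N5-N2 a new nitrogen-nitrogen bond. C9-N3 drops to a single bond, and C7-N2 drops to a single bond. At the transition state the five reacting atoms form a ring, and the calculation has the acetyl group's carbonyl s-trans to the C9-N3 bond at this saddle point. The product `CC(=O)[C@@H:9]1[N:3]=[N:5][N:2](CC#N)[C:7]1(C)C` holds a five-membered ring of two carbons and three nitrogens, with a double bond between N3 and N5 and no formal charges. In that ring C9 bears the acetyl group and one hydrogen and is a stereocentre as drawn, C7 bears both methyl groups, and N2 bears the cyanomethyl group.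

Barriers from the separated molecules, in electronic energy, in the gas phase, on geometries optimised at B3LYP-D3(BJ)/def2-SVP. At B3LYP-D3(BJ)/def2-SVP this step's barrier is 18.1 kcal/mol, at B3LYP-D3(BJ)/def2-TZVP 23.4 kcal/mol: a move by +5.3 kcal/mol. Over 46 steps of the class, computed alike, that change has a median of +3.2 kcal/mol; its middle eight tenths run from +2.3 kcal/mol to +4.9 kcal/mol: this step lies over the upper end of that span. The barrier at B3LYP-D3(BJ)/def2-SVP with the class's median added came within 1.7 kcal/mol of the barrier at B3LYP-D3(BJ)/def2-TZVP in eight of ten or more of these steps: allow for as much on a next step of the class. For this step the sum is 21.3 kcal/mol and the barrier at B3LYP-D3(BJ)/def2-TZVP 23.4 kcal/mol: 2.1 kcal/mol apart, outside the allowance; with nothing added the two barriers lie 5.3 kcal/mol apart; this step is itself among the 46 steps counted.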